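The pair starts from one diene and two aldehydes, and the reaction of the 4-bromophenyl member is drawn as `FC(F)(F)[C:8]([CH:9]=[CH2:3])=[CH2:4].Brc1ccc(C[CH:5]=[O:6])cc1>>FC(F)(F)[C:8]1=[CH:9][CH2:3][O:6][C@@H:5](Cc2ccc(Br)cc2)[CH2:4]1`. The diene `[CH2:3]=[CH:9][C:8](=[CH2:4])C(F)(F)F` carries a trifluoromethyl group on the inner carbon C8, and its two methylene ends are C3 and C4. The aldehyde `[O:6]=[CH:5]Cc1ccc(Br)cc1` has its carbonyl carbon C5 joined to a methylene that bears the 4-bromophenyl group. In the other member, `CN(C)C(=O)C[CH:5]=[O:6]`, the same methylene bears the dimethylcarbamoyl group. That is the one change. The group stands beyond the methylene, on no atom whose bonds change. As drawn, C4-C5 and C3-O6 form and close a six-membered ring. C5-O6, C4-C8 and C9-C3 each drop to a single bond, and C8-C9 rises to a double bond.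

The forecaster reasoned that the dimethylcarbamoyl group would be the stronger inductive acceptor across the saturated carbon. It reasoned that C5 would then be more electron poor and better matched to the diene end C4. The amide dipole was expected to matter more in the gas phase than the softer contact offered by the aryl ring. The forecaster expected the dimethylcarbamoyl aldehyde to have the lower barrier. The forecaster judged that the intervening methylene would keep the gap small.

What follows is electronic energy at ωB97M-V/def2-TZVP on geometries from B3LYP-D3(BJ)/def2-SVP in the gas phase, with each barrier counted from the separated molecules, wherever nothing else is named. The blind forecast that the dimethylcarbamoyl member would have the lower barrier holds: the barrier in electronic energy above the separated molecules at ωB97M-V/def2-TZVP//B3LYP-D3(BJ)/def2-SVP in the gas phase for the 4-bromophenyl member, 23.7 kcal/mol, is higher than that for the dimethylcarbamoyl member, 21.7 kcal/mol. On the size of the gap, the blind forecast of 1.5 kcal/mol for the gap by which the dimethylcarbamoyl member would lie below the other, both barriers taken in electronic energy above the separated molecules at ωB97M-V/def2-TZVP//B3LYP-D3(BJ)/def2-SVP in the gas phase, came out 0.5 kcal/mol too small, which counts as a hit. Counted directly between the two members, the barrier in electronic energy above the separated molecules at ωB97M-V/def2-TZVP//B3LYP-D3(BJ)/def2-SVP in the gas phase of the 4-bromophenyl member lies 2.0 kcal/mol above that of the dimethylcarbamoyl member.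

Each member has its own transition state to inspect, and in each the reacting atoms form a ring of six atoms, endo. The methylene that carries the changed group is bonded to C5, an atom of the new bond C4-C5. How long is C4-C5 at the saddle point in each member, how long is C3-O6, and how far has each come? Bond orders are Wiberg bond orders in the IAO basis, at B3LYP-D3(BJ)/def2-SVP. Across the pair, the two members are about the same in the C4-C5 distance, the C3-O6 distance, the mean share of their change in bond order that the two forming bonds have made and the synchronicity, all at the transition state. The transition state is central in both members.

The step ends in `FC(F)(F)C1=CCO[C@@H](Cc2ccc(Br)cc2)C1` for one member and `CN(C)C(=O)C[C@@H]1CC(C(F)(F)F)=CCO1` for the other. For these two endpoints, the reaction energy in electronic energy between the separate, relaxed molecules of the two sides at ωB97M-V/def2-TZVP//B3LYP-D3(BJ)/def2-SVP in the gas phase for the 4-bromophenyl member, -31.1 kcal/mol, is higher than that for the dimethylcarbamoyl member, -32.2 kcal/mol. For the same two transition states, the barrier in electronic energy above the separated molecules at B3LYP-D3(BJ)/def2-SVP in the gas phase for the 4-bromophenyl member, 16.5 kcal/mol, is higher than that for the dimethylcarbamoyl member, 15.2 kcal/mol.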